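The case pairs a diazo compound, `CCC(C)=[N+]=[N-]`, with an alkyne, `CC#CC=O`; with labels on the reacting atoms they read `CC[C:6](C)=[N+:1]=[N-:8]` and `C[C:3]#[C:9]C=O`. In the diazo partner, C6 carries an ethyl and a methyl group and is drawn with a double bond to N1, which bears the formal positive charge; N8, the terminal nitrogen, bears the formal negative charge. In the alkyne, C3 carries a methyl group and C9 carries the aldehyde group. The product, `CC[C@@:6]1(C)[N:1]=[N:8][C:9](C=O)=[C:3]1C`, is a ring of five atoms in which C6 has become a stereocentre with four different neighbours.

Reading reactants against product gives the bookkeeping. C6-C3 forms and N8-C9 forms. C6-N1 drops to a single bond, and the triple bond C3-C9 is drawn as a double bond in the product. The whole change is written `CC[C:6](C)=[N+:1]=[N-:8].C[C:3]#[C:9]C=O>>CC[C@@:6]1(C)[N:1]=[N:8][C:9](C=O)=[C:3]1C`. In the transition state the reacting atoms form a ring of five atoms.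

The drawings leave three things open. How high is the barrier? Where on the path does the transition state lie? And do the two new bonds close at the same pace, or does one run ahead of the other?

Two conventions are needed at this point. For the energies, barriers are counted from the complex of the two partners; unless something else is named they are given in electronic energy, in the gas phase, at B3LYP-D3(BJ)/def2-SVP. For the bonds, by bond order is meant the Wiberg bond order in the IAO basis.

The path is best followed through the two contacts that become bonds, the carbon-carbon contact at the methyl-bearing end of the alkyne and the nitrogen-carbon contact at the aldehyde-bearing end. Near the reactant end, at 2% of the stretch of the path in which the bonds change the electronic energy at B3LYP-D3(BJ)/def2-SVP in the gas phase is 6.0 kcal/mol above the complex of the two partners, with C6-C3 at 2.60 Å (bond order 0.09), N8-C9 at 2.71 Å (0.04).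

The next matter is the top of the profile. The calculation finds a barrier in electronic energy above the complex of the two partners at B3LYP-D3(BJ)/def2-SVP in the gas phase that comes to 11.4 kcal/mol. A single-point evaluation on the same geometries yields a barrier in electronic energy above the complex of the two partners at ωB97M-V/def2-TZVP//B3LYP-D3(BJ)/def2-SVP in the gas phase that comes to 12.8 kcal/mol. As to its location, the transition state comes at 29% of the stretch of the path in which the bonds change.

Beyond the saddle point the same two distances remain the quantities to watch, now with the energy read against the complex from the other side. Toward the product end, at 76% of the stretch of the path in which the bonds change the electronic energy at B3LYP-D3(BJ)/def2-SVP in the gas phase is 15.5 kcal/mol below the complex of the two partners, with C6-C3 at 1.59 Å (bond order 0.91), N8-C9 at 1.95 Å (0.65).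

What remains is the question of sequence, which the bond orders traced over the whole stretch settle for this case only. In the computed profile, along the path N8-C9 lags behind C6-C3.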